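What happens to this vinyl ether when it rearranges, and how high is the barrier to that step?

Start with the drawing: `Fc1cc(F)cc([C@@H:3]([O:7][CH:8]=[CH2:5])[CH:4]=[CH2:1])c1>>Fc1cc(F)cc(/[CH:3]=[CH:4]/[CH2:1][CH2:5][CH:8]=[O:7])c1`. On the left, C3 is a stereocentre with four different groups: a hydrogen, a phenyl ring with two fluorine atoms, each meta to C3, the oxygen O7, and a vinyl group made of C4 and C1. O7 carries a second vinyl group, made of C8 and C5, so the oxygen links the two halves of the molecule. Each vinyl group ends in a methylene carbon, C1 on one side and C5 on the other.

Now walk along the chain: C1, C4, C3, O7, C8, C5. That is a row of six atoms with a carbon-carbon double bond at each end and the bond O7-C3 in the middle. This is the pattern of a Claisen rearrangement.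

Turn to the right side of the drawing. C1 and C5 are now bonded to each other as two neighbouring methylene groups. O7 is bonded to C8 alone, and C8 is an aldehyde carbon. C3 and C4 share a double bond, drawn trans, and the fluorinated ring stands directly on C3. The stereocentre at C3 is gone, and nothing in the drawing changes at the ring or its fluorine atoms.

So the bookkeeping runs like this. C5-C1 forms and O7-C3 breaks. C8-O7 rises to a double bond, and so does C3-C4. C5-C8 drops to a single bond, and so does C4-C1. The left side has two carbon-carbon double bonds; the right side has one carbon-carbon and one carbon-oxygen double bond.

All of this happens in one step, through one saddle point. In the optimised transition state, the reacting atoms form a ring of six atoms, a chair. Now for the height you asked about.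

No structure was relaxed in a solvent: each number there rests on single points at the gas-phase geometries and is set against the gas phase; energies are electronic, at B3LYP-D3(BJ)/def2-SVP, the barrier counted from the minimum at the reactant end of the path; 0.5 kcal/mol or less counts as about the same. The calculation gives this step a barrier of 23.0 kcal/mol in the gas phase. For acetonitrile, the conductor-like model lowers the barrier by 1.9 kcal/mol; SMD lowers it by 1.9 kcal/mol. For toluene, the conductor-like model lowers the barrier by 1.0 kcal/mol; SMD lowers it by 1.2 kcal/mol. Of the two solvents in the conductor-like model, acetonitrile gives the lower barrier, by 0.9 kcal/mol. The charges are IAO charges. The labelled atoms are, as drawn, C1, C3, C4, C5, C8 and O7: C5-C1 forms, O7-C3 breaks, C8-O7 and C3-C4 rise to double bonds, and C5-C8 and C4-C1 drop to single bonds. The labelled atoms bear about as much charge, whatever its sign, at the transition state as at the reactant end of the path. In every 100 steps computed alike whose labelled atoms bear about as much charge, signs aside, at the transition state, acetonitrile in the conductor-like model lowers the barrier in 51, raises it in 16 and leaves it about the same in 33: this step belongs to the 51 with the lower barrier; in SMD acetonitrile lowers this step's barrier.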